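`C[C@H:9]1[CH:2]=[C:3](C(=O)C(F)(F)F)[O:7]1>>C/[CH:9]=[CH:2]/[C:3](C(=O)C(F)(F)F)=[O:7]`

`C[Si](C)(C)C[C:3]1=[CH:2][C@H:9](C)[O:7]1>>C[Si](C)(C)C[C:3](/[CH:2]=[CH:9]/C)=[O:7]`

The pair shown is made of two reactions of a single class: from left to right as drawn, a four-electron ring opening of a 2H-oxete each time.

The single change between the two reactions is the group on C3: a trifluoroacetyl group in the trifluoroacetyl member, a (trimethylsilyl)methyl group in the (trimethylsilyl)methyl member. On the left-hand side of each reaction stands one molecule, a four-membered ring of one oxygen and three carbon atoms. The ring runs from O7 through C3 and C2 to C9 and back to O7, with its double bond between C3 and C2; C9 is a stereocentre and bears a methyl group. On the right-hand side stands one open-chain molecule. In both members, O7-C9 breaks, O7-C3 rises to a double bond, C2-C9 rises to a double bond, and C3-C2 drops to a single bond. C9 is then part of a double bond drawn trans, and its stereocentre is gone. The changed group stands directly on C3 on both sides, on an atom whose bonds change. In the trifluoroacetyl member its carbonyl carbon is bonded to C3, and the right-hand side has two adjacent carbonyl groups. In the (trimethylsilyl)methyl member a methylene carbon is bonded to C3, and the silicon atom stands on that methylene carbon.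

At neither level is a structure relaxed again: reactants and products stand as optimised at B3LYP-D3(BJ)/def2-SVP; lower means further towards the negative; at 1.0 kcal/mol or less apart, two reaction energies are too close to call; neither the kind of energy nor the medium changes: each number is an electronic reaction energy in the gas phase; both reaction energies are defined alike: the difference between the reactant and the product, each at its lowest located minimum, with the left-hand side subtracted.

Taken at M06-2X/def2-TZVP, the reaction energy is -21.1 kcal/mol in the trifluoroacetyl member's case and -24.9 kcal/mol in the (trimethylsilyl)methyl member's: a difference of 3.8 kcal/mol, and the (trimethylsilyl)methyl member lies lower.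

At ωB97M-V/def2-TZVP the trifluoroacetyl member shows a reaction energy of -21.6 kcal/mol, the (trimethylsilyl)methyl member one of -24.9 kcal/mol; the (trimethylsilyl)methyl member's reaction energy is the lower of the two, by 3.3 kcal/mol.

The difference, the (trimethylsilyl)methyl member's reaction energy less the trifluoroacetyl member's, is what a formal exchange would cost or give: the (trimethylsilyl)methyl member's reaction forwards together with the trifluoroacetyl member's backwards.

On going from M06-2X/def2-TZVP to ωB97M-V/def2-TZVP the reaction energy of the trifluoroacetyl member shifts by -0.5 kcal/mol, the one of the (trimethylsilyl)methyl member by 0.0 kcal/mol; the difference reads -3.8 kcal/mol at M06-2X/def2-TZVP and -3.3 kcal/mol at ωB97M-V/def2-TZVP and so changes by 0.5 kcal/mol.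

For this class the count runs over 368 pairs, which draw on 264 reactions: one reaction energy shifts by 0.3 kcal/mol and a pair's difference by 0.4 kcal/mol (median sizes); in eight pairs out of ten the difference changes by 0.8 kcal/mol at most; of 296 pairs with a lower member at M06-2X/def2-TZVP, that member is still the lower at ωB97M-V/def2-TZVP in 280, the other one in none, and the call is too close in 16; this pair was itself counted.

If a further pair from the class is to be judged, take the difference as it stands at M06-2X/def2-TZVP and use that value at ωB97M-V/def2-TZVP: eight pairs out of ten stay within 0.8 kcal/mol; of the 296 ranked pairs the ranking survives in 280; for a single reaction energy the median shift, 0.3 kcal/mol, is not above the 0.4 kcal/mol by which a difference changes; whether either level is right in itself, these counts do not say.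

The rule, applied to this pair, misses by 0.5 kcal/mol, within the 0.8 kcal/mol allowed; and the (trimethylsilyl)methyl member keeps the lower reaction energy from M06-2X/def2-TZVP to ωB97M-V/def2-TZVP.

How often such an estimate holds was counted on some computed cases of the class; for further cases it may hold less often.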